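Two bonds have to be made in `c1coc(/[CH:9]=[CH:1]/[CH:4]=[CH2:5])c1.FC[CH:7]=[O:2]>>FC[C@H:7]1[CH2:5][CH:4]=[CH:1][C@H:9](c2ccco2)[O:2]1`: C5-C7 and C9-O2. C5 is the methylene end of the diene, C9 is the carbon that carries the furan ring, and C7 and O2 are the carbon and oxygen of the aldehyde group, whose carbon also bears the fluoromethyl group. Read from the drawn structures, C7-O2 drops to a single bond, C1-C9 drops to a single bond and C5-C4 drops to a single bond, while C4-C1 rises to a double bond. The product holds a ring of six atoms: O2, C9, C1, C4, C5 and C7.

The step drawn here, read from left to right, is a hetero-Diels-Alder reaction of a diene with a heterodienophile.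

The transition state is exo, and its reacting atoms form a ring of six atoms. How high does this saddle point stand? And how does that height read in each kind of energy, given that one saddle point can be quoted as several numbers, each correct for what it counts?

To begin with the convention, energies are given in electronic energy at ωB97M-V/def2-TZVP//B3LYP-D3(BJ)/def2-SVP in the gas phase and a barrier is counted from the separated molecules, unless something else is named. For the saddle point itself, the calculation finds a barrier of 22.7 kcal/mol at ωB97M-V/def2-TZVP//B3LYP-D3(BJ)/def2-SVP in the gas phase, in electronic energy, above the separated molecules.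

What happens once the molecules vibrate at their lowest level? With zero-point energy in the count, the step shows a barrier of 25.1 kcal/mol at ωB97M-V/def2-TZVP//B3LYP-D3(BJ)/def2-SVP in the gas phase, in electronic energy with zero-point energy, above the separated molecules. And in enthalpy? Here the step has a barrier of 24.1 kcal/mol at ωB97M-V/def2-TZVP//B3LYP-D3(BJ)/def2-SVP in the gas phase, in enthalpy, above the separated molecules.

The free energy comes next. Treated harmonically, it comes to a barrier of 38.3 kcal/mol at ωB97M-V/def2-TZVP//B3LYP-D3(BJ)/def2-SVP in the gas phase, in free energy (harmonic, 1 atm), above the separated molecules. How much hangs on the low modes? Handled after Grimme, they lead to a barrier of 38.9 kcal/mol at ωB97M-V/def2-TZVP//B3LYP-D3(BJ)/def2-SVP in the gas phase, in free energy (low modes after Grimme, 1 atm), above the separated molecules.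

Which standard state is meant? A standard state is the reference concentration or pressure at which every species is taken to stand when its free energy is quoted. On the concentration scale, the harmonic treatment yields a barrier of 36.4 kcal/mol at ωB97M-V/def2-TZVP//B3LYP-D3(BJ)/def2-SVP in the gas phase, in free energy (harmonic, 1 M), above the separated molecules. The low modes after Grimme, on that same scale, yield a barrier of 37.0 kcal/mol at ωB97M-V/def2-TZVP//B3LYP-D3(BJ)/def2-SVP in the gas phase, in free energy (low modes after Grimme, 1 M), above the separated molecules.

Where does the step lead? The step has a reaction energy of -22.0 kcal/mol at B3LYP-D3(BJ)/def2-SVP in the gas phase, in electronic energy, between the minima at the two ends of the path. The path shows a reaction energy of -26.6 kcal/mol at ωB97M-V/def2-TZVP//B3LYP-D3(BJ)/def2-SVP in the gas phase, in electronic energy, between the minima at the two ends of the path.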